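Which groups sit on the reacting atoms? The reaction as drawn is `C[SiH:4](C)[O:8]/[CH:1]=[CH:5]\[CH:2]=[N:6]\c1cc(F)cc(F)c1>>C[SiH:4](C)[N:6](c1cc(F)cc(F)c1)/[CH:2]=[CH:5]\[CH:1]=[O:8]`. On the left, Si4 carries two methyl groups and one hydrogen, and its fourth bond goes to O8. O8 is bonded to C1, one end of a chain of three carbons, C1, C5 and C2, each of which carries one hydrogen. The other end of the chain, C2, is bonded to N6, and N6 carries an aryl ring with two fluorine atoms, each meta to the ring carbon bonded to N6.

How are the atoms of the chain joined? C1 and C5 share a double bond, C5 and C2 share a single bond, and C2 and N6 share a double bond. O8 and C2 are drawn cis across the double bond between C1 and C5.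

What stands on the right? Si4 keeps its two methyl groups and its hydrogen, and it now stands on N6. N6 has three single bonds, to Si4, to C2 and to the aryl ring. O8 bears no silicon on this side and is the oxygen of an aldehyde group at C1.

What has to happen between the two structures? Silicon leaves one end of the chain and arrives at the other, and one bond forms as one breaks. Along O8, C1, C5, C2 and N6 the sequence of single and double bonds swaps over in the same step. Neither side carries a formal charge, and the methyl groups, the fluorine atoms and the aryl ring take no part in the bonds that change.

How high is the saddle point between these two structures?

Energies are electronic, at B3LYP-D3(BJ)/def2-SVP; the barrier is counted from the minimum at the reactant end of the path; each number in a solvent rests on single points at the gas-phase geometries and is set against the gas phase; 0.5 kcal/mol or less counts as about the same. The calculation finds a barrier of 8.0 kcal/mol in the gas phase for this transfer of Si4 from O8 to N6.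

In the conductor-like model acetonitrile lowers the barrier by 0.9 kcal/mol and toluene lowers it by 0.5 kcal/mol: the second counts as about the same as in the gas phase. In SMD acetonitrile lowers the barrier by 0.9 kcal/mol and toluene lowers it by 0.2 kcal/mol: the second counts as about the same as in the gas phase. For each solvent the two continuum models, the conductor-like one and SMD, give barriers within 0.5 kcal/mol of each other.

Charges are IAO charges. The labelled atoms are the silicon Si4, the oxygen O8, the nitrogen N6 and the chain carbons C1, C5 and C2: N6-Si4 forms, O8-Si4 breaks, C2-C5 rises to a double bond, C1-O8 rises to a double bond, N6-C2 drops to a single bond and C5-C1 drops to a single bond. At the transition state the labelled atoms bear about as much charge, signs aside, as at the reactant end of the path. Of every 100 steps computed alike whose labelled atoms bear about as much charge, signs aside, at the transition state, acetonitrile in the conductor-like model lowers the barrier in 48, leaves it about the same in 35 and raises it in 17: this step is one of the 48 with the lower barrier; in SMD acetonitrile lowers this step's barrier.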